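Let us start with what is drawn. The diene `C/[CH:2]=[CH:3]/[CH:5]=[CH:4]/Cl` carries a methyl group on C2 and a chlorine on C4, one at each end of the four-carbon chain. The partner `O=C(C(F)(F)F)[CH:6]=[CH2:7]` has its trifluoromethyl ketone on C6, while C7 is a plain methylene end. C2-C6 forms and C4-C7 forms, so a six-membered carbocycle closes, and the product `C[C@H:2]1[CH:3]=[CH:5][C@@H:4](Cl)[CH2:7][C@H:6]1C(=O)C(F)(F)F` keeps one ring double bond, between C3 and C5. The reacting atoms form a ring of six at the transition state, in the endo shape, with the ketone's carbonyl group s-cis to the C6-C7 double bond.

What would one say with no computer at hand? The forecaster reasoned that the trifluoromethyl ketone pulls electron density from the vinyl group, so that the alkene should react readily. It reasoned that the methyl group gives a little to the diene, and it thought that the chlorine leaves the diene only mildly deactivated. For the reaction energy the forecaster argued that two pi bonds become two sigma bonds, so that the step should release plenty of energy.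

Now we need an energy, and with it a convention: unless something else is named, an energy here is an electronic energy at ωB97M-V/def2-TZVP on geometries from B3LYP-D3(BJ)/def2-SVP in the gas phase, and a barrier is counted from the separated molecules. For the climb to the saddle point we write on the board a barrier in electronic energy above the separated molecules at ωB97M-V/def2-TZVP//B3LYP-D3(BJ)/def2-SVP in the gas phase that comes to 12.8 kcal/mol. The blind forecast of 19.0 kcal/mol for the barrier in electronic energy above the separated molecules at ωB97M-V/def2-TZVP//B3LYP-D3(BJ)/def2-SVP in the gas phase was 6.2 kcal/mol too high. Across the whole step the calculation gives a reaction energy in electronic energy between the separate, relaxed molecules of the two sides at ωB97M-V/def2-TZVP//B3LYP-D3(BJ)/def2-SVP in the gas phase that comes to -43.3 kcal/mol. On that energy, the blind forecast of -33.0 kcal/mol for the reaction energy in electronic energy between the separate, relaxed molecules of the two sides at ωB97M-V/def2-TZVP//B3LYP-D3(BJ)/def2-SVP in the gas phase was 10.3 kcal/mol too high.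

From where do we count? The two partners form a complex on their way in, and from that second starting point the same saddle point shows a barrier in electronic energy above the complex of the two partners at ωB97M-V/def2-TZVP//B3LYP-D3(BJ)/def2-SVP in the gas phase that comes to 15.7 kcal/mol.

Next we keep the geometries and change the level. Side by side, the barrier in electronic energy above the separated molecules in the gas phase, always with the saddle point and the minima on both sides as optimised at B3LYP-D3(BJ)/def2-SVP, comes to 4.8 kcal/mol at B3LYP-D3(BJ)/def2-SVP, 4.9 kcal/mol at B3LYP-D3(BJ)/6-31G(d), 9.3 kcal/mol at M06-2X/6-311+G(d,p), 3.5 kcal/mol at PBE0-D3(BJ)/def2-SVP and 12.8 kcal/mol at ωB97M-V/def2-TZVP. Against the geometry's own level we note each shift in turn. Going from B3LYP-D3(BJ)/def2-SVP to B3LYP-D3(BJ)/6-31G(d)//B3LYP-D3(BJ)/def2-SVP, in electronic energy in the gas phase, moves the barrier, counted from the separated molecules, by 0.1 kcal/mol, which counts as about the same. With another functional, going from B3LYP-D3(BJ)/def2-SVP to PBE0-D3(BJ)/def2-SVP//B3LYP-D3(BJ)/def2-SVP, in electronic energy in the gas phase, lowers the barrier, counted from the separated molecules, by 1.3 kcal/mol. And for the remaining one, going from B3LYP-D3(BJ)/def2-SVP to M06-2X/6-311+G(d,p)//B3LYP-D3(BJ)/def2-SVP, in electronic energy in the gas phase, raises the barrier, counted from the separated molecules, by 4.5 kcal/mol.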